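The forecaster could see the drawn structures, the bonds that change, the level and the medium, and it could see no number of the calculation. A chemist handed the same sheet of paper starts from the drawing. The step as drawn runs `C[N:6](C)C.C[C@@H:2]([CH3:3])[Cl:4]>>C[NH+:6](C)C.C[CH:2]=[CH2:3].[Cl-:4]`. The step drawn here, read from left to right, is an E2 elimination from an alkyl halide with an amine as the base. Partner A is `C[N:6](C)C`, which bears N6, and partner B is `C[CH:2]([CH3:3])[Cl:4]`, which bears C2, C3, Cl4 and H3.

Reading the drawing, C2 carries Cl4, C3 and one further methyl group, and C3 is a methyl carbon that carries H3. The nitrogen N6 picks up H3 from C3, Cl4 leaves C2 as chloride, and C3-C2 rises to a double bond. On the product side N6 bears a positive charge and the chlorine stands alone as an anion.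

From these structures the forecaster reasoned that a neutral tertiary amine would be only a modest proton acceptor. It expected the methyl group on C2 to stabilise positive charge developing on that carbon. The forecaster reasoned that chloride would be a good leaving group and that the polar medium would accommodate the separating charges. C2-Cl4 should therefore stretch readily. The forecaster argued, mistakenly, that the weak amine would capture H3 only once C3 had developed enough negative character, which is a result of proton removal rather than a precondition. It wrongly took that negative character to require the chlorine to be largely gone, whereas loss of chloride builds positive charge on C2 and so makes H3 more acidic. The forecaster concluded that the transition state would be late overall. It expected H3 to be clearly displaced from C3, with H3-C3 stretched beyond a normal bond. It expected N6-H3 to remain somewhat longer than the finished bond. On the cost, the forecaster reasoned that a weak base, an unactivated proton and the creation of charge would all add to the barrier above the weakly bound complex.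

Now the structure at the saddle point, bond by bond. The optimised structures have H3-C3 at 1.10 Å at the reactant end of the path and H3-C3 at 1.26 Å at the transition state. The forecast of 1.38 Å for H3-C3 is 0.12 Å longer than the calculated value. On the nitrogen side stand N6-H3 at 1.04 Å at the product end of the path and N6-H3 at 1.52 Å at the transition state. The forecast of 1.28 Å for N6-H3 is 0.24 Å shorter than the calculated value. The chlorine side comes with C2-Cl4 at 1.87 Å at the reactant end of the path and C2-Cl4 at 2.56 Å at the transition state.

Lengths alone are hard to compare across different kinds of bond, so a chemist turns to a common yardstick. By bond order is meant the Wiberg bond order in the IAO basis, by charge the IAO charge, at B3LYP-D3(BJ)/ma-def2-SVP (with p functions on hydrogen). The saddle point has a bond order of 0.28 for N6-H3 at the transition state, a bond order of 0.57 for H3-C3 and a bond order of 0.27 for C2-Cl4. Between the two carbons the calculation has a bond order of 1.35 for C3-C2. How far along is each bond? N6-H3 stands at 33% of its change in bond order, H3-C3 stands at 40% of its change in bond order, and C2-Cl4 stands at 70% of its change in bond order. On average the three forming and breaking bonds stand at 48% of their change in bond order. The blind forecast that the transition state would be late does not hold: this is a central transition state. At the transition state, N6-H3 is less advanced than C2-Cl4, and at the transition state, H3-C3 is less advanced than C2-Cl4. The path has a single stage.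

Where does the charge sit at that point? Partner A has given up 0.29 e of charge at the transition state, and partner B has taken up 0.29 e of charge at the transition state. The chlorine carries -0.23 e on Cl4 at the reactant end of the path and -0.78 e on Cl4 at the transition state.

That leaves the energy bill. Energies are given in electronic energy at PBE0-D3(BJ)/def2-TZVP//B3LYP-D3(BJ)/ma-def2-SVP (with p functions on hydrogen) in a conductor-like polarizable continuum model of acetonitrile, unless something else is named, and a barrier is counted from the complex of the two partners; the geometries were optimised in that medium too. Partner A asks for 0.4 kcal/mol of electronic energy to distort partner A into its transition-state shape at B3LYP-D3(BJ)/ma-def2-SVP (with p functions on hydrogen) in a conductor-like polarizable continuum model of acetonitrile. Partner B asks for 25.0 kcal/mol of electronic energy to distort partner B into its transition-state shape at B3LYP-D3(BJ)/ma-def2-SVP (with p functions on hydrogen) in a conductor-like polarizable continuum model of acetonitrile. Between the two the calculation finds an electronic interaction energy of -12.6 kcal/mol between the two distorted partners at the transition state at B3LYP-D3(BJ)/ma-def2-SVP (with p functions on hydrogen) in a conductor-like polarizable continuum model of acetonitrile. The 0.4 kcal/mol of electronic energy to distort partner A, the 25.0 kcal/mol of electronic energy to distort partner B and the electronic interaction energy of -12.6 kcal/mol between them add up to the barrier of 12.8 kcal/mol in electronic energy above the separated molecules at B3LYP-D3(BJ)/ma-def2-SVP (with p functions on hydrogen) in a conductor-like polarizable continuum model of acetonitrile. The step as a whole comes with a reaction energy in electronic energy between the minima at the two ends of the path at PBE0-D3(BJ)/def2-TZVP//B3LYP-D3(BJ)/ma-def2-SVP (with p functions on hydrogen) in a conductor-like polarizable continuum model of acetonitrile that comes to -1.2 kcal/mol. The climb itself comes out as a barrier of 23.5 kcal/mol in electronic energy above the complex of the two partners at PBE0-D3(BJ)/def2-TZVP//B3LYP-D3(BJ)/ma-def2-SVP (with p functions on hydrogen) in a conductor-like polarizable continuum model of acetonitrile. The blind forecast of 27.0 kcal/mol for the barrier in electronic energy above the complex of the two partners at PBE0-D3(BJ)/def2-TZVP//B3LYP-D3(BJ)/ma-def2-SVP (with p functions on hydrogen) in a conductor-like polarizable continuum model of acetonitrile lies 3.5 kcal/mol over the calculated value.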